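`C=C1C(=O)O[C@H](C)[C@@H]1c1cc[c:4]([Br:3])cc1.[Cu:1]<-1(<-[n]2ccccc2-c2[n]1cccc2)[N:2]1C(=O)CCC1`

Take the organic partner: a benzene ring carrying Br3 on C4 and, at the para carbon, a lactone ring with a methyl group and a methylene group. Here is the whole step: `C=C1C(=O)O[C@H](C)[C@@H]1c1cc[c:4]([Br:3])cc1.[Cu:1]<-1(<-[n]2ccccc2-c2[n]1cccc2)[N:2]1C(=O)CCC1>>[Cu:1]<-1([N:2]2CCCC2=O)(<-[n]2ccccc2-c2cccc[n]12)([c:4]1ccc(cc1)[C@H]1[C@@H](C)OC(C1=C)=O)[Br:3]`. The source of both geometries and energies is OrbMol v2, a neural network potential. Where is this partner bound? The aryl halide is not yet bound to Cu1 at the start, and its approach is part of the climb. And how do the molecules of the drawing stand to each other? The two drawn molecules form one complex at the start.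

What sits on the metal? At the start Cu1 bears bipyridine and a deprotonated pyrrolidinone. The pyrrolidinone holds Cu1 through its ring nitrogen N2, the bipyridine through both of its ring nitrogens. Which atoms move? In the drawing Cu1-C4 and Cu1-Br3 form, and C4-Br3 breaks. The lactone, its methyl group and its methylene group stay as they are. What do you call such a step? What happens here is the cleavage of an aryl-halogen bond at a neutral copper complex, an oxidative addition. Which spin state does the drawing leave open? The complex was taken as a singlet throughout.

Now look at the shape, point by point. How does the bond under attack fare? C4-Br3 is 1.90 Å in the reactant form, 2.27 Å at the transition state and 2.94 Å in the product form. How does the aryl carbon sit on the metal? At the transition state Cu1-C4 is 2.03 Å, in the product form 1.90 Å. And the bromine? Cu1-Br3 passes from 2.37 Å in the transition state to 2.31 Å in the product form. What happens to the angle between these new partners? The angle C4-Cu1-Br3 moves from 61° at the transition state to 88° in the product form. What about the pyrrolidinone nitrogen? Cu1-N2 is 1.96 Å in the transition structure and 1.88 Å in the product form, and the angle N2-Cu1-C4 is 93° at the transition state and 84° in the product form.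

Now turn to the energies. OrbMol v2 imitates ωB97M-V/def2-TZVPD; a small network taught at that level on similar steps corrected the electronic energies. Zero-point energy is left out of the electronic energies. The measure is gas-phase electronic energy, from the starting minimum. From that zero you climb an activation barrier of 29.0 kcal/mol. The start is one located arrangement of the partners, in one conformer, which need not be the lowest. Counted from the start, the final form is 20.8 kcal/mol higher. The final form then sits behind a return barrier of 8.2 kcal/mol. At the end of this step one nitrogen of the chelating ligand is held only loosely by copper.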